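Two bonds have to be made in `COc1ccc([CH:7]=[N+:2]=[N-:5])cc1.FC(F)[C:3]#[CH:8]>>COc1ccc([C@H:7]2[N:2]=[N:5][CH:8]=[C:3]2C(F)F)cc1`: C7-C3 and N5-C8. No drawn bond is lost outright. In the same step C7-N2 drops to a single bond, and the triple bond between C3 and C8 ends as a double bond. The link between N2 and N5 is drawn double on both sides. The step drawn here, read from left to right, is a 1,3-dipolar cycloaddition of a diazo compound to an alkyne. Partner A is `COc1ccc([CH:7]=[N+:2]=[N-:5])cc1`, which bears N2, N5 and C7, and partner B is `[CH:8]#[C:3]C(F)F`, which bears C3 and C8.

In the drawing, C7 carries a hydrogen and a benzene ring with a methoxy group in the para position. N2 has a formal positive charge and N5 a formal negative one, and both are neutral in the product. On the other partner, C3 carries the difluoromethyl group and C8 a hydrogen. The ring of the product has five members: C7, N2, N5, C8 and C3. Its C7 ends with four different substituents, namely the hydrogen, the benzene ring, N2 and C3.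

The drawing leaves several matters open. How long are the two new contacts at the transition state? Has either of them come further than the other? Which partner gives up electrons? What does it cost to bend each partner into shape, how high is the barrier, and where does the step end?

The saddle point shows 2.26 Å for C7-C3 and 2.29 Å for N5-C8 at the transition state. The finished ring has a C7-C3 distance of 1.50 Å at the product end of the path and an N5-C8 distance of 1.43 Å. To say how far each bond has come, a measure of bonding is needed: the charges are IAO charges and the bond orders are of Wiberg's kind, in the IAO basis, at B3LYP-D3(BJ)/def2-SVP. The optimised saddle point has a bond order of 0.27 for C7-C3 at the transition state and a bond order of 0.27 for N5-C8. In terms of progress, C7-C3 has made 27% of its change in bond order, and N5-C8 has made 24% of its change in bond order. C7-C3 and N5-C8 are about equally far along at the transition state. The same structure has a bond order of 1.28 for C7-N2 at the transition state, a bond order of 2.56 for C3-C8 and a bond order of 2.28 for N2-N5. The two forming bonds have made 26% of their change in bond order on average, and the transition state is early. Along the path the bonds change in one stage.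

Next comes the direction of electron flow. The gap from the HOMO of partner B to the LUMO of partner A at B3LYP-D3(BJ)/def2-SVP, 6.9 eV, is larger than the gap from the HOMO of partner A to the LUMO of partner B at B3LYP-D3(BJ)/def2-SVP, 5.1 eV. At the saddle point, partner A has given up 0.14 e of charge at the transition state, and partner B has taken up 0.14 e of charge at the transition state.

The energies remain. What follows is electronic energy at PBE0-D3(BJ)/def2-TZVP on geometries from B3LYP-D3(BJ)/def2-SVP in the gas phase, with each barrier counted from the separated molecules, wherever nothing else is named. The climb from the reactants comes out as an 8.4 kcal/mol barrier in electronic energy above the separated molecules at PBE0-D3(BJ)/def2-TZVP//B3LYP-D3(BJ)/def2-SVP in the gas phase. The cost of bending enters through a breakdown of the barrier: the 15.7 kcal/mol of electronic energy to distort partner A, the 9.3 kcal/mol of electronic energy to distort partner B and the electronic interaction energy of -18.8 kcal/mol between them add up to the barrier of 6.2 kcal/mol in electronic energy above the separated molecules at B3LYP-D3(BJ)/def2-SVP in the gas phase. Between the two partners, the electronic distortion energy of partner B at B3LYP-D3(BJ)/def2-SVP in the gas phase, 9.3 kcal/mol, is smaller than that of partner A, 15.7 kcal/mol. The step ends with a -59.4 kcal/mol reaction energy in electronic energy between the separate, relaxed molecules of the two sides at PBE0-D3(BJ)/def2-TZVP//B3LYP-D3(BJ)/def2-SVP in the gas phase.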